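Note to self, start with the drawings. In `c1ccc([C:9]#[N+:2][CH2-:3])cc1` the phenyl ring sits on C9, N2 stands between C9 and C3, and C3 is a bare methylene end with the formal negative charge. N2 has the formal positive charge. In `COCC[C:4]#[CH:8]` the triple bond joins C4 and C8. C4 carries the methoxyethyl chain, with two methylene groups between it and the ether oxygen, and C8 carries just a hydrogen.

So the question is simple: which end of the first molecule goes to which carbon of the triple bond? Two bonds form on each path, and there are two ways to pair the atoms. The substituted carbon at substituted carbon path is drawn as `c1ccc([C:9]#[N+:2][CH2-:3])cc1.COCC[C:4]#[CH:8]>>COCC[C:4]1=[CH:8][CH2:3][N:2]=[C:9]1c1ccccc1`. Here C9-C4 forms and C3-C8 forms. The substituted carbon at unsubstituted carbon path is drawn as `c1ccc([C:9]#[N+:2][CH2-:3])cc1.COCC[C:4]#[CH:8]>>COCC[C:4]1=[CH:8][C:9](c2ccccc2)=[N:2][CH2:3]1`. Here C9-C8 forms and C3-C4 forms. Either product has a five-membered ring. In `COCC[C:4]1=[CH:8][CH2:3][N:2]=[C:9]1c1ccccc1` the phenyl-bearing C9 and the chain-bearing C4 are directly bonded. In `COCC[C:4]1=[CH:8][C:9](c2ccccc2)=[N:2][CH2:3]1` C8 with its hydrogen stands between those two carbons, and C3 is bonded to C4.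

What would one expect from the structures alone? The forecaster reasoned that C3 would hold the negative charge and the biggest share of the filled frontier orbital, but was probably mistaken about the orbital, which in such a nitrile ylide is usually largest on the nitrile carbon, C9. It reasoned that the decisive contact would be this filled orbital with the empty orbital of the alkyne. The forecaster thought that the chain on C4 would put the larger lobe of that empty orbital on C8, probably mistakenly, since a weakly donating alkyl chain is usually taken to put it on the substituted carbon. In keeping with its picture of C3, the forecaster argued that the phenyl group would make C9 the less reactive end. The best orbital match should then be C3 with C8 and C9 with C4. The forecaster thought that bringing the two substituted carbons together would pull the other way. It judged that this pull would be weak, since the slim alkyne and the flexible chain would give way. The forecaster expected that the substituted carbon at substituted carbon path would have the lower barrier. It guessed a value for the gap as well, weighing the mild polarization of the alkyne against that pull.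

For the energies, the level is ωB97M-V/def2-TZVP//B3LYP-D3(BJ)/def2-SVP in the gas phase and the energies are given in electronic energy, unless something else is named; a barrier is counted from the separated molecules. The blind forecast that the substituted carbon at substituted carbon path would have the lower barrier holds: the barrier in electronic energy above the separated molecules at ωB97M-V/def2-TZVP//B3LYP-D3(BJ)/def2-SVP in the gas phase on the substituted carbon at unsubstituted carbon path, 11.4 kcal/mol, is higher than that on the substituted carbon at substituted carbon path, 8.6 kcal/mol. Concerning the size of the gap, the blind forecast of 2.0 kcal/mol for the gap by which the substituted carbon at substituted carbon path would lie below the other, both barriers taken in electronic energy above the separated molecules at ωB97M-V/def2-TZVP//B3LYP-D3(BJ)/def2-SVP in the gas phase, came out 0.8 kcal/mol too small, which counts as a hit.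

In the calculation, the substituted carbon at substituted carbon path is favoured over the substituted carbon at unsubstituted carbon path, of the paths computed. As a single number, the barrier in electronic energy above the separated molecules at ωB97M-V/def2-TZVP//B3LYP-D3(BJ)/def2-SVP in the gas phase of the substituted carbon at unsubstituted carbon path lies 2.8 kcal/mol above that of the substituted carbon at substituted carbon path.

Turning to the two ring products, the reaction energy in electronic energy between the separate, relaxed molecules of the two sides at ωB97M-V/def2-TZVP//B3LYP-D3(BJ)/def2-SVP in the gas phase on the substituted carbon at unsubstituted carbon path, -96.6 kcal/mol, is lower than that on the substituted carbon at substituted carbon path, -94.1 kcal/mol.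

Now the transition states themselves, and a convention to keep in mind: the bond orders are of Wiberg's kind, in the IAO basis and the charges are IAO charges, at B3LYP-D3(BJ)/def2-SVP. Tracking the new bonds on the substituted carbon at substituted carbon path, C9-C4 has made 18% of its change in bond order at the transition state of the substituted carbon at substituted carbon path, and C3-C8 has made 21% of its change in bond order. Put side by side, at the transition state of the substituted carbon at substituted carbon path, C3-C8 and C9-C4 are about equally far along. Over on the other pairing, C9-C8 has made 18% of its change in bond order at the transition state of the substituted carbon at unsubstituted carbon path, and C3-C4 has made 19% of its change in bond order. For that pair of bonds, C3-C4 and C9-C8 are about equally far along at the transition state of the substituted carbon at unsubstituted carbon path. The transition state is early in both paths.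

Next, the atoms of the first molecule. The two paths are about the same in the charge on C9 and the charge on C3, all at the transition state. The alkyne carbons show a contrast with each other, but hardly any between the paths. One path shows C4 with a charge of -0.05 e at the transition state of the substituted carbon at substituted carbon path beside C8 with a charge of -0.27 e. The other path shows C8 with a charge of -0.25 e at the transition state of the substituted carbon at unsubstituted carbon path beside C4 with a charge of -0.07 e.

One last check for later, the second set of barriers: the barrier in electronic energy above the separated molecules at B3LYP-D3(BJ)/def2-SVP in the gas phase on the substituted carbon at unsubstituted carbon path, 8.1 kcal/mol, is higher than that on the substituted carbon at substituted carbon path, 5.4 kcal/mol.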